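The ring to watch in `O=[S@@:8]1[CH2:5][C:9](C(F)F)=[CH:1][CH2:4][O:3]1` has six atoms: S8, C5, C9, C1, C4 and O3. Sulfur also carries an oxygen outside the ring, and C9 carries the difluoromethyl group, right next to C5. The step as drawn is `O=[S@@:8]1[CH2:5][C:9](C(F)F)=[CH:1][CH2:4][O:3]1>>O=[S:8]=[O:3].FC(F)[C:9](=[CH2:5])[CH:1]=[CH2:4]`. The step drawn here, read from left to right, is a retro-hetero-Diels-Alder loss of sulfur dioxide from a sultine to a diene.

Lay the two sides next to each other and the bookkeeping is plain. C5-S8 breaks and C4-O3 breaks, which opens the ring at two places and frees the sulfur with both its oxygens. C9-C1 drops to a single bond. C5-C9 and C1-C4 each rise to a double bond, and O3-S8 rises to a double bond on the sulfur side.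

That leaves a few practical questions. Does the ring come apart in one move, or does the path stop at an intermediate on the way? The path runs in one stage.

How far must the two breaking bonds stretch? The calculation has C5-S8 measuring 1.85 Å at the reactant end of the path and C4-O3 measuring 1.42 Å. The stretched ring shows C5-S8 at 2.34 Å and C4-O3 at 1.97 Å at the transition state.

How much bonding is left in them at that point? The charges are IAO charges and the bond orders are of Wiberg's kind, in the IAO basis, at B3LYP-D3(BJ)/def2-SVP. The bond order of C5-S8 at the transition state, 0.38, and that of C4-O3, 0.40, are about the same. The two breaking bonds have made 57% of their change in bond order on average at the transition state. This is a central transition state.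

What about the rest of the ring? Here the optimised structure has C5-C9 with a bond order of 1.41 at the transition state, C1-C4 with a bond order of 1.41 and C9-C1 with a bond order of 1.40. The sulfur end has O3-S8 with a bond order of 1.13.

Where does the charge go as oxygen parts from carbon? Oxygen carries -0.56 e on O3 at the reactant end of the path and -0.66 e on O3 at the transition state. Its carbon partner carries -0.06 e on C4 at the reactant end of the path and -0.12 e on C4 at the transition state.

Now the cost, which is what decides how a chemist treats this ring. How high is the climb? What follows is electronic energy at ωB97M-V/def2-TZVP on geometries from B3LYP-D3(BJ)/def2-SVP in the gas phase wherever nothing else is named, with each barrier counted from the minimum at the reactant end of the path. This step's numbers are for its exo transition state, which lies above the endo one. Getting over the top takes a barrier in electronic energy above the minimum at the reactant end of the path at ωB97M-V/def2-TZVP//B3LYP-D3(BJ)/def2-SVP in the gas phase that comes to 29.6 kcal/mol.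

And where does the step end? The step closes with an 8.8 kcal/mol reaction energy in electronic energy between the minima at the two ends of the path at ωB97M-V/def2-TZVP//B3LYP-D3(BJ)/def2-SVP in the gas phase, leading to `C=CC(=C)C(F)F` and `O=S=O`.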